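`Clc1ccc(/[CH:7]=[S+:2]/[O-:1])cc1.CS[CH:3]=[CH2:8]`

Which bonds have to be made and broken among C7, S2, O1, C3 and C8 can be read from the drawing: `Clc1ccc(/[CH:7]=[S+:2]/[O-:1])cc1.CS[CH:3]=[CH2:8]>>CS[C@@H:3]1[C@H:7](c2ccc(Cl)cc2)[S:2][O:1][CH2:8]1`.

The step drawn here, read from left to right, is a 1,3-dipolar cycloaddition of a sulfine (a thiocarbonyl oxide) to an alkene. This sulfine has two forms, and this step starts from the one with the larger group on carbon across from the oxygen; its barrier and reaction energy count from that form alone.

The sulfine is `[O-:1]/[S+:2]=[CH:7]/c1ccc(Cl)cc1`. Its C7 is doubly bonded to S2 and holds one hydrogen and a chlorophenyl group, with the chlorine para to C7. S2 carries a formal plus charge, and O1, bonded to S2, carries a formal minus charge. The alkene is `[CH2:8]=[CH:3]SC`, methyl vinyl sulfide. Its C3 holds one hydrogen and the methylthio group, and C8 is a methylene end.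

Two bonds form: C7-C3 joins the sulfine carbon to the substituted alkene carbon, and O1-C8 joins the oxygen to the methylene end. C7-S2 drops to a single bond, and C3-C8 drops to a single bond. Both formal charges are gone in the product, `CS[C@H:3]1[CH2:8][O:1][S:2][C@H:7]1c1ccc(Cl)cc1`, a saturated ring of five atoms in which C3 and C7 are both stereocentres. At the saddle point the reacting atoms form a ring of five atoms, and the shape is endo, with the methylthio group as the reference group.

The zero of every barrier is the separated molecules; the geometries are those optimised in the gas phase, and a solvent model enters by single-point energies on them; all barriers rest on electronic energies from B3LYP-D3(BJ)/def2-SVP. The barrier of this step is 5.4 kcal/mol in the gas phase, 7.1 kcal/mol in a conductor-like polarizable continuum model of toluene; the shift with the change of medium is +1.7 kcal/mol. With 492 steps of this class counted, the median of the shifts is +1.3 kcal/mol, and +0.7 kcal/mol to +1.9 kcal/mol is the span of eight in ten; this step belongs to those counted and lies within that span. Should a further step of the class come up, add 1.3 kcal/mol to the value in the gas phase, and the result estimates that step's barrier in the conductor-like model of toluene, the margin being 0.6 kcal/mol, the farthest that the span runs from its median; that margin is on the change of medium alone. Worked through for this step, 5.4 kcal/mol plus 1.3 kcal/mol equals 6.7 kcal/mol; in the conductor-like model of toluene the calculation finds 7.1 kcal/mol, a distance of 0.4 kcal/mol, inside the margin; with nothing added the gap would be 1.7 kcal/mol. The def2-SVP basis is too small for the bonds of oxidised sulfur. On the same geometries the more reliable ωB97M-V/def2-TZVP gives this step a gas-phase barrier of 17.7 kcal/mol.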